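The bonds to make and break, in `C[c:2]1[n:6][c:4](N)[c:9](O)[n:8]1C>>C[C:2]1=[N:6][C:4]1(N)/[C:9](O)=[N:8]/C`: C4-C2 forms and N8-C2 breaks. By its class are meant the steps of two public data sets, computed anew, that share its pattern of bonds formed, broken and changed in order between the same elements.

The reactant is an imidazole: a five-membered ring running C2, N6, C4, C9, N8 and back to C2, neutral, with no formal charge anywhere. Worth writing down what each ring atom carries. C2 has a methyl group and lies between the two ring nitrogens. N6 has no substituent. C4 has an amino group. C9 has a hydroxy group. N8 has the other methyl group, which gives it three neighbours: C2, C9 and that methyl carbon. Note the connectivity the step has to deal with: C2 and C4 are not bonded in the reactant, and N6 is the one atom between them. C4 and C9 are ring neighbours, as are C9 and N8.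

Four ring bonds change order besides those two. C9-C4 drops to a single bond. C4-N6 drops to a single bond. N8-C9 rises to a double bond. C2-N6 rises to a double bond.

The product is an azirine, an isomer of the reactant: the new ring has three members, C2, N6 and C4, and the five-membered ring is gone. In the new ring C2 bears its methyl group, and N6 still has no substituent. C4 is now bonded to four atoms: C2, N6, the amino nitrogen and C9. C9 stands outside the ring, with its hydroxy group and its double bond to N8. N8 now has two neighbours, C9 and its methyl carbon. Every hydrogen stays on the atom that had it in the reactant.

Electronic energies in the gas phase, barriers from the minimum at the reactant end of the path; both levels on geometries from B3LYP-D3(BJ)/def2-SVP. The barrier of this step: 94.4 kcal/mol at M06-2X/def2-TZVP; 93.1 kcal/mol at ωB97M-V/def2-TZVP; the move, -1.3 kcal/mol. The class's own record, 52 steps computed alike: a median move of -1.0 kcal/mol, eight of ten from -1.5 kcal/mol to -0.6 kcal/mol: this step lies inside that span. A next step of this class computed alike: its barrier at M06-2X/def2-TZVP plus the class's median, give or take 0.5 kcal/mol, is what to expect at ωB97M-V/def2-TZVP: it held in eight of ten or more of these steps. For this step the sum is 93.4 kcal/mol and the barrier at ωB97M-V/def2-TZVP 93.1 kcal/mol: 0.3 kcal/mol apart, within the allowance; taken as it is, the barrier at M06-2X/def2-TZVP misses that at ωB97M-V/def2-TZVP by 1.3 kcal/mol; this step is one of the 52 steps counted.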